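Read as drawn, the two partners are `Cl[C:5](=[CH2:9])[CH:8]=[O:1]` and `C1C[CH:2]=[CH:6]O1`. In the aldehyde, C5 carries the chlorine atom, a terminal methylene group C9 through a double bond, and the formyl carbon C8, which is doubly bonded to O1. The four atoms O1, C8, C5 and C9 thus make up an unbroken chain of alternating double and single bonds. In the second partner, a five-membered ring, the double bond C2-C6 has the ring oxygen attached to C6, while C2 is attached to a ring methylene group. The product `Cl[C:5]1=[CH:8][O:1][C@@H:6]2OCC[C@@H:2]2[CH2:9]1` contains a new six-membered ring fused to the old one along C2-C6. To reach it, C9-C2 forms and O1-C6 forms. C9-C5, C8-O1 and C2-C6 each drop to a single bond, and C5-C8 rises to a double bond. At the transition state the reacting atoms form a ring of six atoms, in the endo arrangement.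

From the structures alone, the forecaster reasoned that the decisive interaction would run from the filled frontier orbital of the enol ether to the empty one of the chloro-substituted aldehyde. It reasoned that these orbitals should weigh most heavily on C2 and on C9, so that C9-C2 would change before O1-C6. The forecaster thought that no true intermediate should appear, but that the long catching-up of the second bond would give the path two stages through a single saddle point. A barrier of moderate height was expected, since the chlorine should bring down the empty orbital. The forecaster argued that a strong release of energy would place the transition state early.

Before the path is followed, two conventions need stating: barriers are counted from the complex of the two partners; unless something else is named they are given in electronic energy, in the gas phase, at B3LYP-D3(BJ)/def2-SVP; charges are IAO charges and bond orders are Wiberg bond orders in the IAO basis.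

The place to look on the reactant side of the summit is the pair of new contacts: at 26% of the stretch of the path in which the bonds change the electronic energy at B3LYP-D3(BJ)/def2-SVP in the gas phase is 13.8 kcal/mol above the complex of the two partners, with C9-C2 at 2.12 Å (bond order 0.34), O1-C6 at 2.58 Å (0.09). The summit itself comes next, and for it the calculation gives a 15.2 kcal/mol barrier in electronic energy above the complex of the two partners at B3LYP-D3(BJ)/def2-SVP in the gas phase. A single-point evaluation on the same geometry yields a 20.5 kcal/mol barrier in electronic energy above the complex of the two partners at ωB97M-V/def2-TZVP//B3LYP-D3(BJ)/def2-SVP in the gas phase. On the height of the summit, the blind forecast of 14.0 kcal/mol for the barrier in electronic energy above the complex of the two partners at B3LYP-D3(BJ)/def2-SVP in the gas phase lies 1.2 kcal/mol under the calculated value and counts as a hit. As to where it stands along the path, the blind forecast that the transition state would be early holds: judged by how far the bond changes have come, the transition state is early.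

What remains to be inspected is the product end, where the oxygen-carbon contact is the quantity of interest: at 99% of the stretch of the path in which the bonds change the electronic energy at B3LYP-D3(BJ)/def2-SVP in the gas phase is 13.7 kcal/mol below the complex of the two partners, with C9-C2 at 1.54 Å (bond order 0.97), O1-C6 at 1.59 Å (0.80). The sequence of the two new bonds can now be stated: the blind forecast that C9-C2 would change before O1-C6 along the path holds: along the path C9-C2 changes before O1-C6. The forecast that the path would run in two stages does not hold: the path runs in one stage.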